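`COC(=O)[N:4]=[N+:7]=[N-:9].C/[CH:1]=[CH:6]/C1OCCO1`

Look at the bonds that have to change. Two bonds have to be made, N4-C6 and N9-C1, and you can read both off the reaction as drawn: `COC(=O)[N:4]=[N+:7]=[N-:9].C/[CH:1]=[CH:6]/C1OCCO1>>COC(=O)[N:4]1[N:7]=[N:9][C@@H:1](C)[C@@H:6]1C1OCCO1`. Nothing has to be broken outright. C6-C1 drops to a single bond, and N4-N7 drops to a single bond.

Now take the partners one by one. In `COC(=O)[N:4]=[N+:7]=[N-:9]` the azide chain runs N4, N7, N9; N4 carries the ester group, and N9 is the terminal nitrogen with nothing else attached. In `C/[CH:1]=[CH:6]/C1OCCO1` the double bond joins C1 and C6; C1 carries the methyl group and C6 carries the dioxolane ring, a ring of five atoms. Each carbon of the double bond takes one end of the azide chain: C6 takes N4, and C1 takes N9. Put the new bonds in and you get `COC(=O)[N:4]1[N:7]=[N:9][C@@H:1](C)[C@@H:6]1C1OCCO1`. Count the new ring: N4, N7, N9, C1 and C6 make five atoms, with the ester group still on N4, the methyl group on C1 and the dioxolane ring on C6. Both C1 and C6 are stereocentres there.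

As drawn, from left to right, this step is a 1,3-dipolar cycloaddition of an azide to an alkene.

Up to here you have worked from the drawing alone. It gives you no heights and no distances along the way, and from here on those come from the calculation. Fix the terms now. For the energies, what follows is electronic energy at B3LYP-D3(BJ)/def2-SVP in the gas phase, with each barrier counted from the complex of the two partners, wherever nothing else is named. For the bonds, by bond order is meant the Wiberg bond order in the IAO basis, by charge the IAO charge.

Now walk the path from the reactant end. Where does the transition state lie? 44% of the stretch of the path in which the bonds change lies before the transition state. Keep your eye on N4-C6 and N9-C1: 44% into the stretch of the path in which the bonds change, the electronic energy at B3LYP-D3(BJ)/def2-SVP in the gas phase stands at 22.8 kcal/mol above the complex of the two partners; N4-C6 is 2.15 Å long (bond order 0.31), N9-C1 is 2.14 Å long (0.37).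

How high is the barrier that you have to cross? The climb comes out as a barrier of 22.8 kcal/mol at B3LYP-D3(BJ)/def2-SVP in the gas phase, in electronic energy, above the complex of the two partners. Beside it stands a barrier of 26.8 kcal/mol at ωB97M-V/def2-TZVP//B3LYP-D3(BJ)/def2-SVP in the gas phase, in electronic energy, above the complex of the two partners.

How far have the two forming bonds come at the transition state? At the transition state the two forming bonds stand, on average, at 35% of their change in bond order; under 40% counts as early and over 60% as late, so it is early; the per cent of the stretch measures something else, the place on the way. The path has a single stage.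

Now stay with N4-C6 and N9-C1: 96% into the stretch of the path in which the bonds change, the electronic energy at B3LYP-D3(BJ)/def2-SVP in the gas phase stands at 6.7 kcal/mol below the complex of the two partners; N4-C6 is 1.64 Å long (bond order 0.87), N9-C1 is 1.58 Å long (0.92).

At 96% of that stretch the path is not yet at its end: the energy there lies 15.6 kcal/mol above the minimum at the product end of the path. The calculation gives a reaction energy of -22.3 kcal/mol at B3LYP-D3(BJ)/def2-SVP in the gas phase, in electronic energy, between the minima at the two ends of the path.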